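Question: how does the three-membered ring of `NCC1(O)NO1` open to `[H]/[O+]=C(/CN)N[O-]`, where along the path does the transition state lie, and how high is the barrier?

Start with the labelled structures, `NC[C:2]1(O)[O:8][NH:5]1>>[H]/[O+]=[C:2](/CN)[NH:5][O-:8]`. In the reactant, C2, N5 and O8 make up a ring of three atoms. C2 carries two further groups outside the ring: a hydroxyl group and an aminomethyl group. N5 bears one hydrogen and is joined to both C2 and O8. In the product the ring is gone. C2-O8 breaks, and O8 stays attached to N5 with a formal negative charge. The hydroxyl oxygen on C2 is now drawn with a double bond to C2 and a formal positive charge. No new bond is drawn between any pair of atoms.

What would one say from the structures alone? The forecaster reasoned that the electron pair of the breaking bond would stay on O8, and that the hydroxyl oxygen and N5 would both lend lone pairs to the carbon left behind. It reasoned that opening the small ring and gaining a double bond at C2 should push the reaction forward. The forecaster argued that separating charges with no surrounding medium to help would be costly, so the product should lie near or above the reactant. The forecaster concluded that the transition state should therefore look like the product, with the carbon-oxygen bond already long. On the height, the forecaster judged that the two donors already in place would keep the barrier from being extreme, while the charge separation would keep it well above a mere conformational change. The forecaster thought that the charge would shift continuously as the one bond lengthens, so the path should have a single transition state and no halt on the way.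

Now follow the path from the reactant end, with two conventions fixed beforehand. For the energies, unless something else is named, an energy here is an electronic energy at B3LYP-D3(BJ)/def2-SVP in the gas phase, and a barrier is counted from the minimum at the reactant end of the path. For the bonding, by bond order is meant the Wiberg bond order in the IAO basis.

The thing to watch throughout is the distance between C2 and O8. In the calculation, 26% into the stretch of the path in which the bonds change, the electronic energy at B3LYP-D3(BJ)/def2-SVP in the gas phase stands at 20.9 kcal/mol above the minimum at the reactant end of the path; C2-O8 is 1.61 Å long (bond order 0.77). Look again at the same pair of atoms: 73% into that stretch the energy stands at 35.5 kcal/mol; C2-O8 is 1.87 Å long (bond order 0.50).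

Where is the top? By the computed bond changes, the transition state lies at 94% of the stretch of the path in which the bonds change. On the position of the saddle point, then: the blind forecast that the transition state would be late holds: judged by how far the bond changes have come, the transition state is late. The forecast that the path would run in one stage holds: the path runs in one stage.

How high is the climb? The path's own top corresponds to a barrier of 37.4 kcal/mol in electronic energy above the minimum at the reactant end of the path at B3LYP-D3(BJ)/def2-SVP in the gas phase. A single-point energy on the same geometries yields a barrier of 38.6 kcal/mol in electronic energy above the minimum at the reactant end of the path at ωB97M-V/def2-TZVP//B3LYP-D3(BJ)/def2-SVP in the gas phase. As for the height, the blind forecast of 28.0 kcal/mol for the barrier in electronic energy above the minimum at the reactant end of the path at B3LYP-D3(BJ)/def2-SVP in the gas phase lies 9.4 kcal/mol under the calculated value.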